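Which bonds have to be made and broken in `[CH2:6]=[S+:7][O-:1].C[C:4]#[C:3]c1cccnc1>>C[C:4]1=[C:3](c2cccnc2)[CH2:6][S:7][O:1]1`, and what barrier does the step carry? As drawn, from left to right, this step is a 1,3-dipolar cycloaddition of a sulfine (a thiocarbonyl oxide) to an alkyne.

Two bonds have to be made, C6-C3 and O1-C4. No bond breaks outright as drawn: C6-S7 drops to a single bond, C3-C4 drops to a double bond, and S7-O1 is drawn single on both sides of the arrow.

The sulfine `[CH2:6]=[S+:7][O-:1]` is a chain of three heavy atoms. C6 is a methylene end with two hydrogens, doubly bonded to S7. S7 carries the positive formal charge and has a single bond to O1, and O1 carries the negative formal charge. S7 bears no other group.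

The alkyne `C[C:4]#[C:3]c1cccnc1` has its triple bond between C3 and C4, and neither of these carbons bears a hydrogen. C4 bears a methyl group. C3 bears a pyridine ring, joined through the ring carbon meta to the ring nitrogen. No bond at that nitrogen changes in this step. The two ends of the triple bond differ, and the drawn product pairs them one way: the methylene end C6 bonds to C3, the carbon with the pyridine ring, and O1 bonds to C4, the carbon with the methyl group.

At the saddle point the reacting atoms form a ring of five atoms.

New in the product is a five-membered ring that holds sulfur and oxygen side by side and the C3-C4 double bond. S7 and O1 now carry no formal charge, and C6 keeps its two hydrogens.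

Geometries from B3LYP-D3(BJ)/def2-SVP; on them electronic energies in the gas phase, barriers from the complex of the two partners. 23.5 kcal/mol at B3LYP/def2-SVP, 21.5 kcal/mol at B3LYP-D3(BJ)/def2-SVP: this step's barrier moves by -2.0 kcal/mol between the two. For that change the class's median is -2.6 kcal/mol over 42 steps computed alike; eight of ten lie between -4.0 kcal/mol and -1.8 kcal/mol; this step lies inside that span. A next step of this class computed alike: its barrier at B3LYP/def2-SVP plus the class's median, give or take 1.4 kcal/mol, is what to expect at B3LYP-D3(BJ)/def2-SVP: it held in eight of ten or more of these steps. For this step the sum is 20.9 kcal/mol and the barrier at B3LYP-D3(BJ)/def2-SVP 21.5 kcal/mol: 0.6 kcal/mol apart, within the allowance; taken as it is, the barrier at B3LYP/def2-SVP misses that at B3LYP-D3(BJ)/def2-SVP by 2.0 kcal/mol; this step is itself among the 42 steps counted.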